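Start with what sits where in `C[S@:6](=O)[O:5][CH2:7][C:2]#[C:4]C1OCCO1>>C[S@:6](=O)(=[O:5])[C:4](C1OCCO1)=[C:2]=[CH2:7]`: on the left, S6 carries a methyl group, an oxo oxygen and O5, and O5 is tied to the methylene carbon C7. As drawn, from left to right, this step is a [2,3] rearrangement of a propargyl sulfinate to an allenyl sulfone.

The left molecule is a chain from S6 through O5 and C7 to C2 and C4, with a triple bond between C2 and C4. The group on C4 is a dioxolane, joined through its acetal carbon. That ring is five-membered, with three carbons and two oxygens, and the acetal carbon lies between the two oxygens. The right molecule is a methyl sulfone with an allene unit on sulfur. C4-S6 is the new bond, and C7-O5 is lost. O5-S6 rises to a double bond, so S6 in the product bears two oxo oxygens, the methyl group and C4. C2-C7 rises to a double bond, and C4-C2, triple on the left, is double on the right. C2 has double bonds to both its neighbours and carries no other group. C7 is a methylene end with two hydrogens, and C4 carries S6 and the acetal carbon.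

The comparison is of electronic energies in the gas phase; by reaction energy is meant the difference between the reactant and the product, each at its lowest located minimum; one set of geometries, optimised at B3LYP-D3(BJ)/def2-SVP, serves both levels. The reaction energy of this step is -12.8 kcal/mol at M06-2X/def2-TZVP, -16.0 kcal/mol at ωB97M-V/def2-TZVP; that is a shift of -3.2 kcal/mol. Over 78 counted steps of this class, the shift has a median of -3.1 kcal/mol, eight of ten from -3.6 kcal/mol to -2.5 kcal/mol; this step is among those counted and lies inside that span. For a further step of this class, the reaction energy at ωB97M-V/def2-TZVP is estimated as the one at M06-2X/def2-TZVP less 3.1 kcal/mol; the margin is 0.6 kcal/mol, as far as that span reaches from the median; that margin is on the change of level alone. Worked on this step, -12.8 kcal/mol less 3.1 kcal/mol makes -15.9 kcal/mol; the calculation at ωB97M-V/def2-TZVP has -16.0 kcal/mol; 0.1 kcal/mol apart, inside the margin.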